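At the reactant end of the path lies an open chain, and the step as drawn is `FC(F)(F)O/[C:8](=[CH:1]\CCCC[CH:9]=[CH2:7])[CH:6]=[CH2:2]>>FC(F)(F)O[C:8]1=[CH:6][CH2:2][CH2:7][C@@H:9]2CCCC[C@@H:1]21`. As drawn, from left to right, this step is an intramolecular Diels-Alder reaction. In the chain, C1-C8 and C6-C2 are drawn as double bonds, joined through the single bond C8-C6, and C1, C8, C6 and C2 thus make up a run of four carbon atoms. C8 carries the trifluoromethoxy group through its oxygen atom and bears no hydrogen atom. C1 and C6 each bear one hydrogen atom, and C2 is a methylene end. A tether of four methylene groups links C1 to C9, and C9-C7 is a further double bond, with C7 as another methylene end. The drawing asks for two new bonds: C1-C9 forms and C2-C7 forms. C1-C8, C6-C2 and C9-C7 each drop to a single bond, and C8-C6 rises to a double bond. The drawn product holds two six-membered rings that share one bond. The trifluoromethoxy group stands on one of these rings, and the four methylene groups of the tether belong to the other. One ring runs through C1, C8, C6, C2, C7 and C9, and the other runs through C1, C9 and the tether. The bond shared by the two is C1-C9, and C8-C6 is the one double bond left in the drawn product.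

What follows is electronic energy at B3LYP-D3(BJ)/def2-SVP in the gas phase, with each barrier counted from the minimum at the reactant end of the path, wherever nothing else is named. By bond order is meant the Wiberg bond order in the IAO basis, by charge the IAO charge. The atoms to look at along the path are the pairs C1 with C9 and C2 with C7. 3% into the stretch of the path in which the bonds change, the electronic energy at B3LYP-D3(BJ)/def2-SVP in the gas phase stands at 5.5 kcal/mol above the minimum at the reactant end of the path; C1-C9 is 2.70 Å long (bond order 0.06), C2-C7 is 2.72 Å long (0.06).

How high is the barrier on this path? The calculation gives a barrier that comes to 13.9 kcal/mol in electronic energy above the minimum at the reactant end of the path at B3LYP-D3(BJ)/def2-SVP in the gas phase. Beside it stands a barrier that comes to 19.4 kcal/mol in electronic energy above the minimum at the reactant end of the path at ωB97M-V/def2-TZVP//B3LYP-D3(BJ)/def2-SVP in the gas phase. Where does the transition state lie? The transition state is reached at 45% of the stretch of the path in which the bonds change. How far have C1-C9 and C2-C7 come there? The two forming bonds have made 34% of their change in bond order at the transition state, on average: by that measure (under 40% early, over 60% late) it is early; where it lies on the way, in per cent of the stretch, is another measure. At the transition state, C2-C7 and C1-C9 are about equally far along. The two rings meet at C1-C9, and the ring fusion at the saddle point is cis. The path runs in one stage.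

The bonds to read next are again C1-C9 and C2-C7. 74% into the stretch of the path in which the bonds change, the electronic energy at B3LYP-D3(BJ)/def2-SVP in the gas phase stands at 1.7 kcal/mol below the minimum at the reactant end of the path; C1-C9 is 2.03 Å long (bond order 0.72), C2-C7 is 1.91 Å long (0.81). The point at 74% of that stretch is not the path's end: its energy stands 40.8 kcal/mol above the minimum at the product end of the path. The calculation assigns the step a -42.5 kcal/mol reaction energy in electronic energy between the minima at the two ends of the path at B3LYP-D3(BJ)/def2-SVP in the gas phase.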